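In the reaction `CC[C:8]#[N+:3][C-:10](C)[CH:6]=[C:5](C)[CH3:9]>>CC/[CH:8]=[N:3]/[C:10](C)=[CH:6]\[C:5](C)=[CH2:9]`, an ethyl group sits on C8, a methyl group sits on C10, and C5 carries a methyl group beside the methyl carbon C9. The step drawn here, read from left to right, is a [1,6] shift of hydrogen from a methyl group, cis to the dipole on the far carbon of the vinyl group, to the nitrile carbon of a C-vinyl nitrile ylide, giving a 2-azatriene. In the reactant, C8 is triply bonded to N3, which bears the formal positive charge, and N3 is bonded to C10, which bears the formal negative charge. C10 is bonded to C6, a carbon with one hydrogen, and C6 is doubly bonded to C5. H9 is one of the three hydrogens on the methyl carbon C9. In the step, H9-C9 breaks and H9-C8 forms. C9-C5 rises to a double bond, C6-C10 rises to a double bond, and C5-C6 drops to a single bond. The product carries no formal charges: C8 now bears the former H9 and the ethyl group, with a double bond to N3, and C9 is a methylene end. Counted from the reactant at its lowest located minimum: electronic energies, gas phase, geometries from B3LYP-D3(BJ)/def2-SVP throughout. At B3LYP/def2-SVP this step's barrier is 11.7 kcal/mol, at B3LYP-D3(BJ)/def2-SVP 11.0 kcal/mol: a move by -0.7 kcal/mol. Computed alike, 166 steps of its class show a median move of -1.9 kcal/mol; eight of ten moves range from -3.2 kcal/mol to -0.7 kcal/mol: this step lies at the upper edge of that span. For a next step computed alike expect the barrier at B3LYP-D3(BJ)/def2-SVP within 1.3 kcal/mol of its barrier at B3LYP/def2-SVP plus the class's median: the sum lay that near in eight of ten or more of the steps counted. Before anything is added, this step's two barriers stand 0.7 kcal/mol apart; counting the median in, the sum is 9.8 kcal/mol, the distance 1.2 kcal/mol: within the allowance; here the barrier at B3LYP/def2-SVP taken as it is lies nearer than the sum. This step belongs to the 166 steps counted.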